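We begin at the reactant end of the path, with the two partners on the board and every bond as drawn: `N#CC[N:1]=[N+:6]=[N-:4].CC(C)[C:3]1=[CH:9]CCC1>>CC(C)[C@:3]12CCC[C@H:9]1[N:4]=[N:6][N:1]2CC#N`.

Take the left-hand partner. Its three nitrogen atoms run in a chain, N1, then N6, then N4, with the formal positive charge on N6 and the formal negative charge on N4. N1 holds a methylene group that carries the cyano group. The right-hand partner has its carbon-carbon double bond between C3 and C9, and that double bond lies inside a five-membered ring of carbon atoms. C3 carries the isopropyl group, and C9 carries one hydrogen. As drawn, from left to right, this step is a 1,3-dipolar cycloaddition of an azide to an alkene.

Now we read across the arrow. C3 and C9 are the two ends of the double bond, and N1 and N4 are the two ends of the nitrogen chain. Each end of the chain meets one end of the double bond, so two bonds form, N1-C3 and N4-C9. They close a new ring through N1, N6, N4, C9 and C3, and that ring shares C3-C9 with the carbon ring. C3-C9 drops to a single bond, and N1-N6 drops to a single bond too. The isopropyl group stays on C3, and the methylene group stays on N1. The formal charges are gone from the drawing on the right.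

We fix two conventions here, ahead of the walk along the path. The level is B3LYP-D3(BJ)/def2-SVP in the gas phase, the energies are given in electronic energy and a barrier is counted from the complex of the two partners, unless something else is named. By bond order is meant the Wiberg bond order in the IAO basis, by charge the IAO charge.

We begin with the gaps between N1 and C3 and between N4 and C9. 4% into the stretch of the path in which the bonds change, the electronic energy at B3LYP-D3(BJ)/def2-SVP in the gas phase stands at 10.2 kcal/mol above the complex of the two partners; N1-C3 is 2.57 Å long (bond order 0.05), N4-C9 is 2.55 Å long (0.06).

Where does the transition state lie? 39% of the stretch of the path in which the bonds change lies before the transition state.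

How high is it? The calculation gives a 16.5 kcal/mol barrier above the complex of the two partners, in electronic energy at B3LYP-D3(BJ)/def2-SVP in the gas phase. Beside it stands a 21.3 kcal/mol barrier above the complex of the two partners, in electronic energy at ωB97M-V/def2-TZVP//B3LYP-D3(BJ)/def2-SVP in the gas phase.

How far have the forming bonds come at that transition state? At the transition state the two forming bonds stand, on average, at 32% of their change in bond order; under 40% counts as early and over 60% as late, so it is early; the per cent of the stretch measures something else, the place on the way. Along the path the bonds change in one stage.

Beyond the transition state we return to N1-C3 and N4-C9. 49% into the stretch of the path in which the bonds change, the electronic energy at B3LYP-D3(BJ)/def2-SVP in the gas phase stands at 15.5 kcal/mol above the complex of the two partners; N1-C3 is 2.18 Å long (bond order 0.35), N4-C9 is 1.99 Å long (0.51). From the point at 49% of that stretch the energy has 41.5 kcal/mol yet to fall to the minimum at the product end of the path. The step as a whole has a reaction energy that comes to -26.0 kcal/mol between the minima at the two ends of the path, in electronic energy at B3LYP-D3(BJ)/def2-SVP in the gas phase.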